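In the six-membered ring of `CO[Si](OC)(OC)[c:7]1[n:2][n:4][cH:5][n:9][n:1]1`, C7 carries the trimethoxysilyl group and C5 carries a hydrogen, and each of these two carbons is bonded to two ring nitrogens. In `N#C[CH:10]=[CH2:11]`, C10 carries the cyano group and C11 is the methylene end. The step as drawn is `CO[Si](OC)(OC)[c:7]1[n:2][n:4][cH:5][n:9][n:1]1.N#C[CH:10]=[CH2:11]>>CO[Si](OC)(OC)[C@@:7]12[N:2]=[N:4][C@@H:5]([N:9]=[N:1]1)[CH2:11][C@@H:10]2C#N`. As drawn, from left to right, this step is a Diels-Alder reaction of an azine with an alkene or allene. Two bonds form, C7-C10 and C5-C11. In the drawn product, C7 and C5 are joined through N2 and N4, through N1 and N9, and through C10 and C11.

The forecaster mistakenly argued that the cyano group on C10 would push electron density toward C11 and that C11 would be the nucleophilic end; in fact the cyano group withdraws electron density and makes C11 the electrophilic end. The forecaster judged C5 to be the more accessible and more electrophilic ring carbon, with only a hydrogen on it. The forecaster thought that the trimethoxysilyl group would shield C7 and do little to sharpen its electrophilicity. The forecaster concluded that C5-C11 would lead and that C7-C10 would lag. Both bonds should still form in one passage through a single saddle. The forecaster reasoned that a strongly exothermic step would reach its saddle before the new bonds were far advanced. It argued that a cyano-bearing alkene meeting an electron-poor ring would be only a moderate electronic match, and that this would push the saddle to a central position. The forecaster guessed the barrier from other rings of this kind paired with unactivated or electron-poor alkenes.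

The setting, unless another is named: electronic energy, B3LYP-D3(BJ)/def2-SVP, the gas phase, with a barrier measured from the complex of the two partners. The bond orders are of Wiberg's kind, in the IAO basis. Take the carbon pairs C7 with C10 and C5 with C11: 25% into the stretch of the path in which the bonds change, the electronic energy at B3LYP-D3(BJ)/def2-SVP in the gas phase stands at 10.8 kcal/mol above the complex of the two partners; C7-C10 is 2.50 Å long (bond order 0.11), C5-C11 is 2.35 Å long (0.15).

Where does the transition state lie? 52% of the stretch of the path in which the bonds change lies before the transition state. The blind forecast that the transition state would be central holds: early or late is judged here by the bond orders: on average the two forming bonds have come 40% of their way at the transition state (early under 40%, late over 60%), which makes it central; the place on the way, in per cent of the stretch, is a second measure.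

How high is this transition state? The calculation gives a barrier of 19.3 kcal/mol in electronic energy above the complex of the two partners at ωB97M-V/def2-TZVP//B3LYP-D3(BJ)/def2-SVP in the gas phase. The path's own profile has a barrier of 16.5 kcal/mol in electronic energy above the complex of the two partners at B3LYP-D3(BJ)/def2-SVP in the gas phase. The blind forecast of 17.0 kcal/mol for the barrier in electronic energy above the complex of the two partners at B3LYP-D3(BJ)/def2-SVP in the gas phase came out 0.5 kcal/mol too high, which counts as a hit.

Now the shape of the path. The blind forecast that the path would run in one stage holds: the path has a single stage. As for C5-C11 and C7-C10, the forecast that C5-C11 would change before C7-C10 along the path has the numbers leaning for it: they put C5-C11 ahead, though not by enough on every measure for a firm call.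

Then look at C7-C10 and C5-C11 again: 77% into the stretch of the path in which the bonds change, the electronic energy at B3LYP-D3(BJ)/def2-SVP in the gas phase stands at 7.5 kcal/mol above the complex of the two partners; C7-C10 is 2.04 Å long (bond order 0.61), C5-C11 is 1.71 Å long (0.80). From the point at 77% of that stretch the energy has 18.6 kcal/mol yet to fall to the minimum at the product end of the path. The step shows a reaction energy of -11.1 kcal/mol in electronic energy between the minima at the two ends of the path at B3LYP-D3(BJ)/def2-SVP in the gas phase. B3LYP-D3(BJ)/def2-SVP puts this step's reaction energy too high: on the same geometries ωB97M-V/def2-TZVP gives -16.6 kcal/mol.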